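How far apart do two calculations put the barrier of a step like this one, and what do I allow for on a next step of its class?

Start with what sits on the reacting atoms in the reaction as drawn, `COC[C@@H:3]1[CH2:5][C:9](OC)=[N:2]1>>COC/[CH:3]=[N:2]/[C:9](OC)=[CH2:5]`. The step drawn here, read from left to right, is a four-electron ring opening of a 1-azetine.

Take the left-hand molecule slowly, one atom at a time. Its ring has four members, three carbons and one nitrogen, running C3, C5, C9, N2 and back to C3. C3 carries a methoxymethyl group and one hydrogen, and it is the one stereocentre drawn in the molecule. In that side chain a methylene carbon stands between C3 and the ether oxygen. C5 is a ring methylene with two hydrogens and no other group, and it links C3 to C9. C9 carries a methoxy group, which gives it two bonds to heteroatoms: one to the methoxy oxygen and a double bond to N2. N2 has no substituent of its own, and its two neighbours are the ring atoms C3 and C9.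

Now read across the arrow. Four bonds change, and one of them breaks: C5-C3, the single bond between the ring methylene and the stereocentre. The other three change order. C5-C9 rises to a double bond, N2-C3 rises to a double bond, and C9-N2 drops to a single bond. The two side groups stay where they were.

What is new in the product, `[CH2:5]=[C:9](/[N:2]=[CH:3]/COC)OC`, is an open chain with a terminal methylene at C5 and two double bonds joined through N2; the stereocentre at C3 is gone.

The geometries come from B3LYP-D3(BJ)/def2-SVP; the barriers, electronic energies in the gas phase, count from the reactant at its lowest located minimum.

This step's barrier is 35.7 kcal/mol at B3LYP-D3(BJ)/def2-SVP and 33.9 kcal/mol at B3LYP-D3(BJ)/def2-TZVP: it moves by -1.8 kcal/mol.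

Eight of ten of the 328 steps of its class computed alike show a move between -1.7 kcal/mol and -0.7 kcal/mol, with a median of -1.3 kcal/mol: this step lies under the lower end of that span.

In eight of ten or more of these steps the class's median, added to the barrier at B3LYP-D3(BJ)/def2-SVP, gave the barrier at B3LYP-D3(BJ)/def2-TZVP to within 0.6 kcal/mol: on a next step of the class computed alike allow for that much.

Held against this step: the sum, 34.4 kcal/mol, lies 0.5 kcal/mol from the barrier at B3LYP-D3(BJ)/def2-TZVP, 33.9 kcal/mol: inside the allowance.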